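Which bonds have to be made and broken in `CO[C:3]1=[C:7](OC)[C@@H:5](c2ccoc2)[C:4]1=O>>CO[C:3](/[C:7](OC)=[CH:5]/c1ccoc1)=[C:4]=O`, and what barrier does the calculation give for that change?

As drawn, from left to right, this step is an electrocyclic ring opening of a cyclobutenone to a vinylketene.

The one bond to break is C4-C5, a ring bond between the carbonyl carbon and its saturated neighbour; no pair of atoms that stood apart in the reactant becomes bonded. The reactant `CO[C:3]1=[C:7](OC)[C@@H:5](c2ccoc2)[C:4]1=O` has a four-membered carbon ring made of C3, C7, C5 and C4. Its ring double bond joins C3 and C7, and each of these two carbons bears a methoxy group. C4 carries the carbonyl oxygen and is bonded to C3 and C5. C5 is a stereocentre, bearing one hydrogen and a furan ring attached by a carbon that is not next to the furan oxygen. In the product `CO[C:3](=[C:4]=O)/[C:7](=[CH:5]/c1ccoc1)OC`, C4-C3 rises to a double bond and C4 is the central carbon of a ketene. C7-C5 rises to a double bond, with C5 now an alkene carbon, and C3-C7 drops to a single bond that links the ketene to this alkene.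

Gas phase, electronic energies, barriers from the minimum at the reactant end of the path; the geometries come from B3LYP-D3(BJ)/def2-SVP. Between B3LYP-D3(BJ)/def2-SVP and B3LYP-D3(BJ)/def2-TZVP this step's barrier moves by -1.3 kcal/mol: from 21.9 kcal/mol to 20.6 kcal/mol. The class's own record, 96 steps computed alike: a median move of -1.4 kcal/mol, eight of ten from -1.9 kcal/mol to -1.1 kcal/mol: this step lies inside that span. For a next step computed alike expect the barrier at B3LYP-D3(BJ)/def2-TZVP within 0.5 kcal/mol of its barrier at B3LYP-D3(BJ)/def2-SVP plus the class's median: it held in eight of ten or more of these steps. This step's own barriers, 21.9 kcal/mol at B3LYP-D3(BJ)/def2-SVP and 20.6 kcal/mol at B3LYP-D3(BJ)/def2-TZVP, differ by 1.3 kcal/mol; once the median is added the distance is 0.1 kcal/mol (the sum: 20.5 kcal/mol): within the allowance. None of the 96 steps counted is this step.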